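`C[N+:9](=[CH2:4])[N-:3]C(=O)c1ccccc1.C[C:1]#[CH:5]>>C[N:9]1[CH2:4][CH:5]=[C:1](C)[N:3]1C(=O)c1ccccc1`

`C[N+:9](=[CH2:4])[N-:3]C(=O)c1ccccc1.CS[C:1]#[CH:5]>>CS[C:1]1=[CH:5][CH2:4][N:9](C)[N:3]1C(=O)c1ccccc1`

As drawn, from left to right, either reaction is a 1,3-dipolar cycloaddition of an azomethine imine to an alkyne.

The single change between the two structures is the group on C1 of the alkyne: the methyl member has a methyl group there, and the methylthio member has a methylthio group, attached through its sulfur. The other partner is the same azomethine imine in both reactions. In it, the methylene carbon C4 is double-bonded to N9, and N9 is bonded to N3. N9 carries a methyl group and the formal positive charge; N3 carries a benzoyl group and the formal negative charge. The alkyne is terminal: a triple bond joins C1 to C5, and C5 holds a hydrogen.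

Two bonds form in either reaction: C4-C5 and N3-C1. C4-N9 drops to a single bond, and C5-C1 goes from a triple bond to a double bond. Neither partner sheds an atom. The varied group sits directly on a reacting atom: C1 is the carbon that takes up the new bond to N3.

Each product is a neutral five-membered ring made of N9, C4, C5, C1 and N3, with the two nitrogens bonded to each other. The methyl group stays on N9, the benzoyl group on N3, and the varied group on C1.

A barrier means, for both members, the height above the separated molecules; one set of geometries, from B3LYP-D3(BJ)/def2-SVP, serves both kinds of energy, and the harmonic frequencies come from there too; which barrier is the lower is said only for gaps over 1.0 kcal/mol; the level and the medium stay the same throughout: B3LYP-D3(BJ)/def2-SVP, in the gas phase; 298.15 K and 1 atm, ideal gas, are the conditions of the free energies; two freely moving molecules have become one body at the saddle point, which trades translation and rotation for vibration, and the free energy counts this trade where the electronic energy does not.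

The barriers in electronic energy are 8.3 kcal/mol for the methyl member and 3.6 kcal/mol for the methylthio member; the gap is 4.7 kcal/mol, and the lower barrier is the methylthio member's.

The methyl member comes to a barrier of 20.7 kcal/mol in free energy, the methylthio member to one of 17.1 kcal/mol: the two lie 3.6 kcal/mol apart, and the methylthio member has the lower barrier.

The change from electronic energy to free energy moves the methyl member's barrier by +12.4 kcal/mol and the methylthio member's by +13.5 kcal/mol; the gap, the methylthio member's barrier less the methyl member's, goes from -4.7 kcal/mol to -3.6 kcal/mol: a move of 1.1 kcal/mol.

Among 150 counted pairs that 171 reactions of the class form, the median size of a barrier's move is 13.8 kcal/mol, that of a gap's move 0.6 kcal/mol; 1.0 kcal/mol or less is the move of eight gaps in ten; of the 104 pairs whose gap is called in electronic energy, the order in free energy is the same in 91, the reverse in none and too close to call in 13; this pair is one of those counted.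

Should a further pair of this class come up, the gap in electronic energy stands for the gap in free energy, give or take 1.0 kcal/mol in eight cases of ten; against a gap's 0.6 kcal/mol, a barrier's own median move is 13.8 kcal/mol: twice as much or more; the 1.0 kcal/mol comes from the spread of the gaps' moves and says nothing of the error of the harmonic treatment.

This pair's gap moves by 1.1 kcal/mol, beyond the allowance of 1.0 kcal/mol; the pair's order holds: the methylthio member has the lower barrier in electronic energy and in free energy.

How often such an estimate holds was counted on some computed cases of the class; for further cases it may hold less often.

Outside that comparison, on the same geometries, the more reliable ωB97M-V/def2-TZVP gives electronic barriers of 13.7 kcal/mol for the methyl member and 10.7 kcal/mol for the methylthio member.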